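The bonds at stake can be read off the step as drawn, `CS(=O)(=O)[C:7]([CH:4]=[CH2:2])=[CH2:1].C/[CH:9]=[CH:5]\[N+](=O)[O-]>>CS(=O)(=O)[C:7]1=[CH:4][CH2:2][C@H:9](C)[C@H:5]([N+](=O)[O-])[CH2:1]1`. C2-C9 and C1-C5 are the two new bonds; they tie C2 and C1, the ends of the chain C1, C7, C4, C2, to C9 and C5 of `C/[CH:9]=[CH:5]\[N+](=O)[O-]`. In the same step C2-C4, C7-C1 and C9-C5 each drop to a single bond, and C4-C7 rises to a double bond. The methylsulfonyl group stays on C7, the methyl group on C9 and the nitro group on C5, and the product carries all three on a six-membered ring. As drawn, from left to right, this step is a Diels-Alder reaction.

The saddle point and the minima on both sides were optimised at B3LYP-D3(BJ)/def2-SVP in gas phase. At that saddle point the reacting atoms form a ring of six atoms, and the shape is endo, with the nitro group as the reference. How high is the barrier on these geometries, what is the reaction energy, and how far does each number differ when other levels are applied to the same structures as single points?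

Unless the sentence names something else, read every energy as electronic energy at B3LYP-D3(BJ)/def2-SVP in the gas phase and every barrier as measured from the separated molecules. The calculation gives the step a barrier that comes to 10.0 kcal/mol in electronic energy above the separated molecules at B3LYP-D3(BJ)/def2-SVP in the gas phase. Across the step there is a reaction energy that comes to -52.8 kcal/mol in electronic energy between the separate, relaxed molecules of the two sides at B3LYP-D3(BJ)/def2-SVP in the gas phase.

The first single point returns a barrier that comes to 21.4 kcal/mol in electronic energy above the separated molecules at B3LYP/def2-SVP//B3LYP-D3(BJ)/def2-SVP in the gas phase. For the two sides it returns a reaction energy that comes to -44.2 kcal/mol in electronic energy between the separate, relaxed molecules of the two sides at B3LYP/def2-SVP//B3LYP-D3(BJ)/def2-SVP in the gas phase. At B3LYP-D3(BJ)/def2-SVP, in electronic energy, the D3(BJ) dispersion term lowers the barrier, counted from the separated molecules, by 11.4 kcal/mol.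

Changing the functional and keeping the basis set brings in PBE0-D3(BJ)/def2-SVP. The step now has a barrier that comes to 8.9 kcal/mol in electronic energy above the separated molecules at PBE0-D3(BJ)/def2-SVP//B3LYP-D3(BJ)/def2-SVP in the gas phase. Beside it stands a reaction energy that comes to -63.0 kcal/mol in electronic energy between the separate, relaxed molecules of the two sides at PBE0-D3(BJ)/def2-SVP//B3LYP-D3(BJ)/def2-SVP in the gas phase. In electronic energy in the gas phase, the change from B3LYP-D3(BJ)/def2-SVP to PBE0-D3(BJ)/def2-SVP//B3LYP-D3(BJ)/def2-SVP lowers the barrier, counted from the separated molecules, by 1.1 kcal/mol.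

The remaining single point changes functional and basis set at once, to ωB97M-V/def2-TZVP. What does the step look like there? It has a barrier that comes to 17.7 kcal/mol in electronic energy above the separated molecules at ωB97M-V/def2-TZVP//B3LYP-D3(BJ)/def2-SVP in the gas phase. Beside it stands a reaction energy that comes to -54.3 kcal/mol in electronic energy between the separate, relaxed molecules of the two sides at ωB97M-V/def2-TZVP//B3LYP-D3(BJ)/def2-SVP in the gas phase. In electronic energy in the gas phase, the change from B3LYP-D3(BJ)/def2-SVP to ωB97M-V/def2-TZVP//B3LYP-D3(BJ)/def2-SVP raises the barrier, counted from the separated molecules, by 7.7 kcal/mol.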